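Study notes on one step, with the reaction as drawn: `[CH:4]#[C:9]CCO[C@@H]1C=CC([C@H](O1)CO)=O.c1c(F)ccc(c1)C[N:7]=[N+:8]=[N-:2]>>c1c(C[n:7]2[n:8][n:2][c:9]([cH:4]2)CCO[C@@H]2C=CC([C@H](O2)CO)=O)ccc(F)c1`.

First thought from the structures: the forecaster reasoned that the alkyne would be unactivated, because its only substituent was a saturated chain. The forecaster was given the structures, the bonds that change, the method and the questions, and no number. It reasoned that the enone and the sugar-like ring would lie too far away to polarise the alkyne. The fluorobenzyl group should act on the azide only weakly. The forecaster concluded that the pair would behave like a simple alkyl azide with an alkyl acetylene. The barrier should come from distortion, because the azide would have to bend strongly and the alkyne would have to bend away from linearity.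

Both forming bonds should be long at the transition state, and the forecaster expected them to differ mildly. The forecaster reasoned that N2 would be less hindered and would carry much of the reactive density of the dipole. C9-N2 should therefore be the shorter bond, even with the alkyl chain on C9. C4-N7 should be the longer one, restrained by the benzyl group and by the need to bend the azide.

This is a cycloaddition of an azide to a terminal alkyne that gives the 1,4-triazole.

Reading the labels: C4 carries the hydrogen, and C9 carries the two-carbon chain to an oxygen on the ring. N7 carries the fluorobenzyl group, N8 is the central azide nitrogen, and N2 is the terminal one. In the product, C4, C9, N7, N8 and N2 make up the triazole ring, with C4-N7 and C9-N2 as the new bonds.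

The neural network potential OrbMol v2 provided energies and geometries. The potential mimics ωB97M-V with def2-TZVPD. A small network trained on related steps at the potential's target DFT level corrected both geometries and energies. Values are gas-phase electronic energy, measured from the two partners' complex.

This step carries a barrier of 24.1 kcal/mol. The blind forecast of 22.0 kcal/mol for the barrier lies 2.1 kcal/mol under the calculated value. The step also has an energy of reaction of -68.9 kcal/mol between the minima at either end. The start is one located arrangement of the partners, in one conformer, which need not be the lowest.

Now the bonds themselves: Wiberg bond orders and charges come from GFN2-xTB. The two new bonds show C4-N7 with a bond order of 0.26 at the saddle point and C9-N2 with a bond order of 0.26. For the alkyne carbons and the azide nitrogens, the same structure has C4-C9 with a bond order of 2.59, N7-N8 with a bond order of 1.46 and N8-N2 with a bond order of 2.09.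

On the charges of the two molecules, the substrate has given up electron density at the transition state, and the fluorobenzyl azide has taken up electron density at the transition state.

Lengths next. In the product the two new bonds show C4-N7 measuring 1.35 Å at the product end and C9-N2 at 1.36 Å at the path's product end. The transition state shows a C4-N7 distance of 2.13 Å at the saddle point, and the guess of 2.22 Å for C4-N7 is 0.09 Å longer than the calculated value. Its partner bond shows C9-N2 at 2.16 Å in the transition state, and the forecast of 2.10 Å for C9-N2 is 0.06 Å shorter than the calculated value.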